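Look at `C/C(c1ccncc1)=[C:6]1/[CH2:1][C:2](=O)[O:5]1` and read it atom by atom. You have a four-membered ring made of C1, C2, O5 and C6. C1 is a methylene group. C2 carries the carbonyl oxygen. O5 is the ring oxygen, bonded to both C2 and C6. C6 carries an exocyclic double bond to a carbon that bears a methyl group and a pyridyl ring.

What can such a ring do? It can come apart across either pair of opposite bonds. One way is `C/C(c1ccncc1)=[C:6]1/[CH2:1][C:2](=O)[O:5]1>>CC(c1ccncc1)=[C:6]=[CH2:1].O=[C:2]=[O:5]`. On this loss of carbon dioxide path, C1-C2 and O5-C6 break, while C1-C6 and C2-O5 rise to double bonds. You are left with the allene `C=C=C(C)c1ccncc1` and `O=C=O`. The other way is `C/C(c1ccncc1)=[C:6]1/[CH2:1][C:2](=O)[O:5]1>>CC(c1ccncc1)=[C:6]=[O:5].O=[C:2]=[CH2:1]`. On this loss of a ketene path, C1-C6 and C2-O5 break, while C1-C2 and O5-C6 rise to double bonds. Now the pieces are the two ketenes `CC(=C=O)c1ccncc1` and `C=C=O`. Notice the symmetry: each bond that breaks on one path rises to a double bond on the other.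

What would you expect from the structures alone? The forecaster reasoned that neither path would break its two bonds evenly. It reasoned that the question would be which pair could start to break with the better-stabilized partial charges. On the loss of a ketene path, the forecaster expected C2-O5 to stretch first, with negative charge going to O5 and positive charge to C2. The forecaster thought that these charges would sit on atoms already polarized that way. On the loss of carbon dioxide path, the forecaster expected O5-C6 to go first and leave positive character on C6. The forecaster thought that neither the exocyclic double bond nor the methyl group nor the pyridyl ring could help that vinylic carbon. The forecaster mistakenly judged that breaking C1-C2 first would give an unstabilized carbanion at C1, when that carbanion would in fact be allylic and could conjugate with the pyridyl ring through the double bond. The forecaster expected that the loss of a ketene path would have the lower barrier, by a moderate margin.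

The level is ωB97M-V/def2-TZVP//B3LYP-D3(BJ)/def2-SVP in the gas phase and the energies are given in electronic energy, unless something else is named; a barrier is counted from the reactant at its lowest located minimum. The blind forecast that the loss of a ketene path would have the lower barrier holds: the barrier in electronic energy above the reactant at its lowest located minimum at ωB97M-V/def2-TZVP//B3LYP-D3(BJ)/def2-SVP in the gas phase on the loss of carbon dioxide path, 51.5 kcal/mol, is higher than that on the loss of a ketene path, 48.7 kcal/mol. As for the size of the gap, the blind forecast of 7.0 kcal/mol for the gap by which the loss of a ketene path would lie below the other, both barriers taken in electronic energy above the reactant at its lowest located minimum at ωB97M-V/def2-TZVP//B3LYP-D3(BJ)/def2-SVP in the gas phase, came out 4.2 kcal/mol too large.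

In the calculation, the barrier in electronic energy above the reactant at its lowest located minimum at ωB97M-V/def2-TZVP//B3LYP-D3(BJ)/def2-SVP in the gas phase of the loss of carbon dioxide path lies 2.8 kcal/mol above that of the loss of a ketene path. The loss of a ketene path is favoured over the loss of carbon dioxide path, of the paths computed. Computed on the same two transition states, the barrier in electronic energy above the reactant at its lowest located minimum at B3LYP-D3(BJ)/def2-SVP in the gas phase on the loss of carbon dioxide path, 48.1 kcal/mol, is higher than that on the loss of a ketene path, 46.2 kcal/mol.

And what lies at the end of each path? In the computed products, the reaction energy in electronic energy between the separate, relaxed molecules of the two sides at ωB97M-V/def2-TZVP//B3LYP-D3(BJ)/def2-SVP in the gas phase on the loss of carbon dioxide path, 0.3 kcal/mol, is lower than that on the loss of a ketene path, 28.1 kcal/mol.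

Now go back to the transition states. How far have the breaking bonds come? The bond orders are of Wiberg's kind, in the IAO basis and the charges are IAO charges, at B3LYP-D3(BJ)/def2-SVP. The two paths are about the same in the mean share of their change in bond order that the two breaking bonds have made and the charge on O5, all at the transition state.

So where do the two differ? Look at the balance within each pair of breaking bonds. At the transition state of the loss of carbon dioxide path, O5-C6 is further along than C1-C2, while at the transition state of the loss of a ketene path, C2-O5 is further along than C1-C6. Put the two transition states on one scale and the synchronicity at the transition state of the loss of a ketene path, 0.46, is smaller than that at the transition state of the loss of carbon dioxide path, 0.70.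

Next, walk around the ring and compare the charges atom by atom. Begin at the methylene group: the charge on C1 at the transition state of the loss of a ketene path, -0.35 e, is more positive than that at the transition state of the loss of carbon dioxide path, -0.40 e. Then take the carbonyl carbon: the charge on C2 at the transition state of the loss of carbon dioxide path, 0.60 e, is more positive than that at the transition state of the loss of a ketene path, 0.56 e. Then take the ring carbon that carries the exocyclic double bond: the charge on C6 at the transition state of the loss of a ketene path, 0.28 e, is more positive than that at the transition state of the loss of carbon dioxide path, 0.22 e.

And the charge on C6 at the transition state, does it go with the barrier?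

In this pair the lower barrier in electronic energy above the reactant at its lowest located minimum at ωB97M-V/def2-TZVP//B3LYP-D3(BJ)/def2-SVP in the gas phase goes with the more positive charge on C6 at the transition state.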